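`Fc1cc(F)cc(C[C:5]#[CH:4])c1.C[S:2][OH:6]`

C4-H6 forms, C5-S2 forms and O6-H6 breaks in this reaction: `Fc1cc(F)cc(C[C:5]#[CH:4])c1.C[S:2][OH:6]>>C[S@:2]([C:5](Cc1cc(F)cc(F)c1)=[CH2:4])=[O:6]`. As drawn, from left to right, this step is a syn addition of a sulfenic acid to an alkyne over five centres, giving the vinyl sulfoxide. The left side holds two molecules. One is a terminal alkyne: C4 carries one hydrogen, and C5 carries a methylene group that leads to a benzene ring with two fluorines, each meta to that methylene. The other is a small sulfenic acid: S2 carries a methyl group and O6, and O6 carries H6. The right side holds one molecule, the vinyl sulfoxide. There, C5-S2 is a new bond between the inner alkyne carbon and the sulfur. C4-H6 is a new bond at the outer carbon, which ends the chain with two hydrogens. O6-H6 is lost, and H6 passes from O6 to C4. C4-C5 drops from a triple to a double bond. C5 carries S2, the methylene group and the double bond to C4. S2 carries the methyl group, C5 and O6, and the sulfur-oxygen link, drawn single in the acid, is drawn double here. The product is drawn with a defined configuration at S2. The geometries come from B3LYP-D3(BJ)/def2-SVP and stay the same at both levels; the energies are electronic, in the gas phase; by reaction energy is meant the difference between the separate, relaxed molecules of the two sides. This step's reaction energy is -28.7 kcal/mol at B3LYP-D3(BJ)/def2-SVP and -33.6 kcal/mol at B3LYP-D3(BJ)/def2-TZVP: the reaction energy shifts by -4.9 kcal/mol. For this class (289 counted steps), the median shift is -5.9 kcal/mol and eight of ten fall between -6.6 kcal/mol and -4.5 kcal/mol; among those counted, this step lies inside that span. As to a further step of the class, take 5.9 kcal/mol off its reaction energy at B3LYP-D3(BJ)/def2-SVP to estimate the one at B3LYP-D3(BJ)/def2-TZVP, usually to within 1.4 kcal/mol (how far that span reaches from its median); that margin is on the change of level alone. Worked on this step, -28.7 kcal/mol less 5.9 kcal/mol makes -34.6 kcal/mol; the value computed at B3LYP-D3(BJ)/def2-TZVP is -33.6 kcal/mol; the difference, 1.0 kcal/mol, is inside the margin.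

How often such an estimate holds was counted on some computed cases of the class; for further cases it may hold less often.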